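`C=[C:1]=[C:9]=[CH:7][CH:4]=O`

C4-C7 is the bond that breaks when this chain of steps opens. Time to place it in the drawing. The labelled structure is `O=[CH:4][CH:7]=[C:9]=[C:1]=[CH2:5]`, plain `C=C=C=CC=O`. C4 is the formyl carbon: it carries the oxygen, it carries H4, and its one carbon neighbour is C7. Beyond C7 come three cumulated double bonds in a row, linking C7 to C9, C9 to C1, and C1 to the methylene carbon C5. C7 has one hydrogen, while C9 and C1 have none.

Which bonds change? For this step, in step 1 C4-C1 forms and C4-C7 breaks. In the reactant the formyl group is attached at C7, and in the product it is attached at C1. The product is `O=[CH:4][C:1]([C:9]#[CH:7])=[CH2:5]`, plain `C#CC(=C)C=O`. Reading it off the drawing: C1 has three carbon neighbours, namely C4, C9 and C5. C7 keeps its hydrogen and has C9 as its single carbon neighbour. C7-C9 is drawn double in the reactant and triple in the product. C9-C1 drops to a single bond. The double bond between C1 and the methylene carbon is drawn alike on both sides. What was a cumulated row is a branched molecule in the product, with an ethynyl arm, a formyl arm and a methylene group all on C1. At the saddle point the reacting atoms C4, C7, C9 and C1 form a ring of four atoms.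

How high does that saddle point stand? The conventions come ahead of any energy.

A barrier counts from the molecule before its step, optimised on its own, and stands, like every energy here, at B3LYP-D3/TZVP in the gas phase; all are electronic energies, without zero-point or thermal corrections. Bond orders and charges are ours, at B3LYP-D3(BJ)/def2-SVP on the RGD1 data set's geometries; the energies, at B3LYP-D3/TZVP, are the set's own; it tied each saddle point to its reaction by a trained classifier and reports no path followed from any of them at a DFT level. The data set lists step 2 in the opposite direction: there the side told here as the reactant is listed as the product, and the barrier told here is counted from the data set's own energies of the saddle point and of that side.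

For the formyl shift the computed result is a barrier of 66.3 kcal/mol for step 1. Beside it stands a reaction energy of -0.3 kcal/mol for step 1.

How far has each of the two bonds to C4 come in the picture at the saddle point? A note on the measures: the bond orders are of Wiberg's kind, in the IAO basis and the charges are IAO charges, at B3LYP-D3(BJ)/def2-SVP on the data set's geometries. The geometry has 2.01 Å for C4-C1 and 1.97 Å for C4-C7 at the saddle point of step 1. The calculation finds C4-C1 with a bond order of 0.41 and C4-C7 with a bond order of 0.43. For the two bonds inside the carbon row there are C7-C9 with a bond order of 2.12 and C9-C1 with a bond order of 1.43.

The labels are about to be used in a separate entry, and I need to remember what they are worth there.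

Our convention, and no finding, settles which of several like atoms carries a label into the next step; apart from that an atom keeps its label through the whole chain.

The second step has `[CH:7]#[C:9][C:1](=[CH2:5])[CH:4]=O` as its reactant. H4 is on C4, C4 is on C1, and the double-bond partner of C1 is the methylene carbon C5. H4 and C5 are unbonded in this drawing, with C4 and C1 between them. Which bonds change here? In step 2 C5-H4 forms and C4-H4 breaks. The product is `O=[C:4]=[C:1]([C:9]#[CH:7])[CH3:5]`, plain `C#CC(C)=C=O`. Reading it off the drawing: C5 is a methyl carbon with three hydrogens, the former H4 among them. C4 has no hydrogen, and it stands between C1 and the oxygen with a double bond to each. C1-C5 drops to a single bond. C1-C4 rises to a double bond. The ethynyl arm of C9 and C7 is drawn alike on both sides of this step. At the saddle point C4, H4, C5 and C1 form a ring of four atoms.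

The climb comes out as a barrier of 68.1 kcal/mol for step 2. Next to it stand a reverse barrier of 69.3 kcal/mol for step 2 and a reaction energy of -1.2 kcal/mol for step 2.

Where does H4 sit between its two carbons at the saddle point? The optimised structure has 1.38 Å for C4-H4 and 1.55 Å for C5-H4 at the saddle point of step 2. In bond orders that is C4-H4 with a bond order of 0.48 and C5-H4 with a bond order of 0.41. The carbon frame shows C1-C5 with a bond order of 1.25 and C1-C4 with a bond order of 1.34.

That is the last side. All three drawings are isomers of one another.

From the first structure to the last, by the labels: C4-C1 and C5-H4 are there at the end and were not at the start; C4-C7 and C4-H4 were there at the start and are not at the end.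

What remains is to lay the two entries end to end on a common scale.

Each step is an entry of its own in the data set; we have joined them: one entry's product is the next entry's reactant, and its energies in the two entries agree within 0.05 kcal/mol. Whether a molecule would take this road, the numbers do not say.

Would a molecule use these two steps at all? Are there other saddle points between these sides? Both questions are open in my notes. On the common scale there is the saddle point of step 1 lying 66.3 kcal/mol above the starting molecule.

One group of notes covers the two barriers side by side, the last side, and the rise. Step 2's barrier, 68.1 kcal/mol, is the largest, but step 1's, 66.3 kcal/mol, lies within 3.0 kcal/mol of it: no step of this chain is called the slowest. The end of this chain lies 1.5 kcal/mol below the starting molecule. On the rise: the largest rise of this chain, 68.1 kcal/mol, runs from the product of step 1 to the saddle point of step 2.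

The other group covers the middle molecule and the summit of the profile. The way on from the product of step 1, 68.1 kcal/mol to get over step 2's saddle point, is higher than the way back, 66.6 kcal/mol to get over step 1's. The highest point of this chain is the saddle point of step 2, 67.8 kcal/mol above the starting molecule. The bookkeeping for that point: the saddle point of step 2 lies 67.8 kcal/mol above the starting molecule: the product of step 1 lies 0.3 kcal/mol below the starting molecule, and step 2's barrier of 68.1 kcal/mol comes on top of that.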